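The bonds that have to be made and broken can be read from the labelled reaction `C=[C:8]([O:5]O)[CH:4](C)[C:7](=O)O>>C=[C:8]=[CH:4]C.O=[C:7](O)[O:5]O`. C7-O5 forms. C4-C7 breaks, and C8-O5 breaks. C4-C8 rises to a double bond. In the reactant, C8 carries the methylene end through a double bond, the oxygen O5 of a hydroperoxy group, and C4. C4 carries a methyl group, a hydrogen and the carboxylic acid carbon C7. The hydroperoxy group therefore changes its carbon, from C8 to C7, and the acid carbon parts from C4. What remains of the skeleton is the chain of four carbons in `C=[C:8]=[CH:4]C`, with two adjacent double bonds running from the methylene end through C8 to C4. The other product, `O=[C:7](O)[O:5]O`, holds C7 with its carbonyl oxygen, its hydroxyl group and the hydroperoxy group attached through O5.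

All four bond changes belong to one step. At its saddle point the reacting atoms form a ring of four atoms: C4, C8, O5 and C7. The saddle point and the minima on both sides were optimised at B3LYP-D3(BJ)/def2-SVP in the gas phase, and every other level is a single point on those geometries. Two questions stay open. How high does this saddle point stand above the reactant end of the path? How far does that number differ from level to level?

Barriers are counted from the minimum at the reactant end of the path; unless something else is named they are given in electronic energy, in the gas phase, at B3LYP-D3(BJ)/def2-SVP. With the basis set kept, set against B3LYP-D3(BJ)/def2-SVP, B3LYP/def2-SVP//B3LYP-D3(BJ)/def2-SVP moves the barrier, counted from the minimum at the reactant end of the path, by 0.4 kcal/mol, which counts as about the same, both in electronic energy in the gas phase. With a second basis set in place, set against B3LYP-D3(BJ)/def2-SVP, M06-2X/def2-TZVP//B3LYP-D3(BJ)/def2-SVP raises the barrier, counted from the minimum at the reactant end of the path, by 5.0 kcal/mol, both in electronic energy in the gas phase. On that same basis set, with another functional, set against B3LYP-D3(BJ)/def2-SVP, ωB97M-V/def2-TZVP//B3LYP-D3(BJ)/def2-SVP raises the barrier, counted from the minimum at the reactant end of the path, by 3.0 kcal/mol, both in electronic energy in the gas phase. For the height of the saddle point itself, with the saddle point and the minima on both sides kept as optimised at B3LYP-D3(BJ)/def2-SVP, the barrier in electronic energy above the minimum at the reactant end of the path in the gas phase comes to 70.5 kcal/mol at B3LYP-D3(BJ)/def2-SVP, 70.1 kcal/mol at B3LYP/def2-SVP, 75.6 kcal/mol at M06-2X/def2-TZVP and 73.6 kcal/mol at ωB97M-V/def2-TZVP.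

A third question concerns the two ends of the path: how far apart in energy do they lie? The calculation puts the step at a 19.4 kcal/mol reaction energy in electronic energy between the minima at the two ends of the path at B3LYP-D3(BJ)/def2-SVP in the gas phase. For the first single point comes a 17.4 kcal/mol reaction energy in electronic energy between the minima at the two ends of the path at B3LYP/def2-SVP//B3LYP-D3(BJ)/def2-SVP in the gas phase. Next stands a 19.2 kcal/mol reaction energy in electronic energy between the minima at the two ends of the path at M06-2X/def2-TZVP//B3LYP-D3(BJ)/def2-SVP in the gas phase. The remaining level brings a 19.8 kcal/mol reaction energy in electronic energy between the minima at the two ends of the path at ωB97M-V/def2-TZVP//B3LYP-D3(BJ)/def2-SVP in the gas phase.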